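Given the reaction `Cc1ccc(C(=O)C2=C(O)C(=O)N(C[C@@H](C)[OH:2])[C@@H]2c2ccc(Cl)cc2)cc1.Cn1cc[n+:4]([C:9](C)=O)c1.CC(C)C(=O)[O-:7]>>Cc1ccc(C(=O)C2=C(O)C(=O)N(C[C@@H](C)[O:2][C:9](C)=O)[C@@H]2c2ccc(Cl)cc2)cc1.CC(C)C(=O)[OH:7].Cn1cc[n:4]c1`, the forecaster reasoned that the acetyl carbon C9 would be very electrophilic, with the cationic ring as an excellent leaving group.

The drawing shows an acyl transfer from an acyl imidazolium ion to an alcohol, with a carboxylate taking the proton.

What do the drawn structures fix? In the substrate, O2 is the hydroxyl oxygen of the side chain on the five-membered lactam ring, and it carries H2. In the acetyl methylimidazolium, the acetyl group stands on N4 of the positively charged ring. The isobutyrate offers its negatively charged oxygen O7. Across the step, O2-C9 and H2-O7 form, while C9-N4 and O2-H2 break.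

How high should the barrier be? The forecaster reasoned that in the gas phase the reactants would lie as a tightly bound ion pair. It thought that the transition state would give up part of that attraction and reorganise the three partners, so some barrier should remain. The forecaster also argued that charge neutralisation would make the step strongly downhill, and it expected this to hold the barrier down.

How long should the new bond be? The forecaster reasoned that C9 would need only partial pyramidalisation at the saddle point, so it expected O2-C9 to be well advanced and long.

And the proton? The forecaster judged the carboxylate a strong base in the gas phase, and it reasoned that the hydroxyl proton would grow more acidic as O2 donated into C9. H2 should therefore sit between the two oxygens, with O2-H2 stretched beyond its normal length and short of the midpoint.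

Now the calculation, and the height of the barrier. The energies and geometries rest on OrbMol v2, a neural network potential. The potential imitates ωB97M-V with def2-TZVPD. A small network taught on like steps at the potential's target DFT level adjusted the electronic energies and left the geometries unchanged. Counting starts at the path's first minimum, in gas-phase electronic energy; in that minimum the molecules lie together as one complex. For this step the computation gives a 3.9 kcal/mol barrier. The blind guess of 12.0 kcal/mol for the barrier ended up 8.1 kcal/mol too high. Over the whole step there is a reaction energy of -28.2 kcal/mol, from one end of the path to the other, with the products together as one complex. The start is one located arrangement of the partners, in one conformer, which need not be the lowest.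

What of the new bond? The optimised saddle point has O2-C9 of length 2.01 Å at the saddle. The guess of 1.75 Å for O2-C9 came out 0.26 Å too short. The product has O2-C9 at 1.36 Å at the product end of the path. Wiberg bond orders were taken from GFN2-xTB. At the transition state this bond shows an O2-C9 bond order of 0.27 at the saddle.

What of C9-N4, the bond to the ring? The reactant has C9-N4 measuring 1.47 Å at the start of the path. The saddle point has a C9-N4 length of 1.50 Å in the transition structure, with a C9-N4 bond order of 0.85.

Where does the proton stand? On the side of O7, the saddle point has H2-O7 at 1.33 Å at the saddle, with an H2-O7 bond order of 0.30, and the product has an H2-O7 distance of 0.98 Å at the end of the path. On the side of O2, the saddle point shows an O2-H2 bond order of 0.53 in the transition state. The reactant has O2-H2 measuring 1.00 Å at the reactant end, and the saddle point has O2-H2 at 1.11 Å in the transition state. The forecast of 1.15 Å for O2-H2 proved 0.04 Å too long. Zero-point energy is missing from the electronic energies, while a hydrogen moves in this step. The path ends with the imidazole off the carbon, and a shallow adduct in between cannot be ruled out at the reference level.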